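The bonds to make and break go by the atom labels in `C[c:11]1[n:5][n:6][cH:8][n:7][n:1]1.COC(=O)O[CH:3]=[CH2:2]>>COC(=O)O[C@H:3]1[C@H:8]2[N:6]=[N:5][C@:11](C)([N:1]=[N:7]2)[CH2:2]1`. The step drawn here, read from left to right, is a Diels-Alder reaction of an azine with an alkene or allene. On the left stand two molecules. One is a methyl tetrazine, a six-membered ring of two carbons, C11 and C8, and four nitrogens in two adjacent pairs, N5 with N6 and N1 with N7. The other is methyl vinyl carbonate, whose alkene carbons are C2 and C3. On the right stands one bicyclic molecule. Two new bonds join the partners: C11-C2 forms and C8-C3 forms. C8 and C11 are now bridgeheads, linked by three bridges of two atoms each, one of them C2 and C3 and the other two made of nitrogen. C2-C3 drops to a single bond. C11-N1, C11-N5, N7-C8 and N6-C8 each drop to a single bond. N1-N7 and N5-N6 each rise to a double bond. No connection between two atoms is gone on the product side. C11 carries the methyl group and C8 a hydrogen. C3 carries a hydrogen and the carbonate oxygen, and C2 is a methylene end. C3, C8 and C11 are drawn as stereocentres in the product. The level is B3LYP-D3(BJ)/def2-SVP in the gas phase, for geometries and harmonic frequencies too; the class is one in which two molecules become one; both reaction energies are taken between the separate, relaxed molecules of the two sides, the reactant side's energy being taken off the product side's. For this step the calculation gives a reaction energy of -21.2 kcal/mol in electronic energy and of -16.9 kcal/mol with zero-point energy: its correction is +4.3 kcal/mol. Every vibration keeps some energy even at absolute zero, its zero-point energy; two molecules end as one, so free motion has turned into further vibrations, and the product side holds more zero-point energy. Class aside, over 22,029 computed steps in which two molecules become one, none larger than 28 non-hydrogen atoms, around a median of +4.5 kcal/mol, four in five of the corrections lie from +3.4 kcal/mol to +5.6 kcal/mol; for a step whose class is not counted, that gives: electronic reaction energy plus 4.5 kcal/mol, margin 1.1 kcal/mol. That margin comes from the classes counted, most of them cycloadditions, and holds less often outside them. In this class by itself 586 steps are counted: a median correction of +4.1 kcal/mol, with four in five from +3.6 kcal/mol to +4.6 kcal/mol; the step told here stands inside that range. The reaction energy with zero-point energy of a further step of this class is estimated by its electronic reaction energy plus 4.1 kcal/mol, the margin being 0.5 kcal/mol, as far as that range reaches from the median; a margin here is on the correction alone, not on the reaction energy's own accuracy. The coarser rule, worked on this step, gives -16.7 kcal/mol where the calculation has -16.9 kcal/mol: 0.2 kcal/mol apart, inside the coarser rule's margin of 1.1 kcal/mol. By the class's median, -21.2 kcal/mol plus 4.1 kcal/mol, the estimate for this step is -17.1 kcal/mol: a gap of 0.2 kcal/mol to the computed -16.9 kcal/mol, inside the class's margin of 0.5 kcal/mol; here the two rules come equally near.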